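The pentafluorophenyl member: `C[C:3]#[C:5]C.Fc1c(F)c(F)c([S:1][OH:9])c(F)c1F>>C/[CH:3]=[C:5](\C)[S@:1](c1c(F)c(F)c(F)c(F)c1F)=[O:9]`. The isobutyl member: `C[C:3]#[C:5]C.CC(C)C[S:1][OH:9]>>CC(C)C[S@:1](/[C:5](C)=[CH:3]/C)=[O:9]`. Each of the two reactions drawn here, read from left to right, is a syn addition of a sulfenic acid to an alkyne over five centres, giving the vinyl sulfoxide.

The pentafluorophenyl member and the isobutyl member start from the same alkyne: a chain of four carbons with a triple bond between C3 and C5 and a methyl group on each of those two atoms. The partner in each is a sulfenic acid, in which S1 is bonded to O9 and O9 carries H9. The bond changes are the same in both members. C3-H9 forms, C5-S1 forms, and O9-H9 breaks, so two bonds form and one breaks. C3-C5 is a triple bond in the alkyne and a double bond in the product. O9 stays on S1, and the sulfur-oxygen bond is drawn single in the acid and double in the product.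

The one group that is changed is the group on S1. The pentafluorophenyl member has a benzene ring bearing five fluorine atoms, attached to sulfur through a ring carbon. The isobutyl member has a methylene carbon on sulfur, joined to a carbon that bears two methyl groups. In both members this group stands directly on S1, an atom that gains a bond.

Each product is a vinyl sulfoxide. S1 bears O9, the changed group and C5. C5 keeps one methyl group, and C3 bears the former H9 and the other methyl group.

Two barriers that lie 1.0 kcal/mol or less apart count as too close to call; the zero of both barriers is the separated molecules; the barriers are given in electronic energy, all of them at B3LYP-D3(BJ)/def2-SVP; the energies in both media rest on the geometries optimised in the gas phase. In the gas phase the barrier is 12.9 kcal/mol for the pentafluorophenyl member and 11.0 kcal/mol for the isobutyl member; the isobutyl member's is the lower by 1.9 kcal/mol. In a conductor-like polarizable continuum model of toluene, the pentafluorophenyl member has a barrier of 14.1 kcal/mol and the isobutyl member one of 12.6 kcal/mol, a gap of 1.5 kcal/mol with the isobutyl member as the lower. The change from the gas phase to the conductor-like model of toluene moves the pentafluorophenyl member's barrier by +1.2 kcal/mol and the isobutyl member's by +1.6 kcal/mol: the gap (the isobutyl member's barrier less the pentafluorophenyl member's) goes from -1.9 kcal/mol to -1.5 kcal/mol and so moves by 0.4 kcal/mol. Among 274 counted pairs that 197 reactions of the class form, 1.8 kcal/mol is the median size of a barrier's move and 0.2 kcal/mol that of a gap's; eight of ten gaps move by 0.4 kcal/mol or less; of the 119 pairs whose gap is called in the gas phase, the order in the conductor-like model of toluene is the same in 111, the reverse in none and too close to call in 8; this pair is among those counted. For a further pair of this class, take the gap in the gas phase as the estimate of the gap in the conductor-like model of toluene, usually to within 0.4 kcal/mol; a single barrier is another matter: its median move, 1.8 kcal/mol, is at least twice the gap's, 0.2 kcal/mol; these numbers leave aside how near the continuum model comes to the truth. For this pair the gap's move is 0.4 kcal/mol: within the 0.4 kcal/mol that covers eight cases of ten; the isobutyl member has the lower barrier in the gas phase and in the conductor-like model of toluene alike: the order holds.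

How often such an estimate holds was counted on some computed cases of the class; for further cases it may hold less often.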